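Student: In `C/[C:9](=[CH:4]/[CH-:6][N+:5](c1ccc(Br)cc1)=[CH2:7])[CH3:1]>>C[C:9](/[CH:4]=[CH:6]\[N:5](c1ccc(Br)cc1)[CH3:7])=[CH2:1]`, which bonds change, and how does the step run from start to finish?

Tutor: H1-C7 has to form and H1-C1 has to break. H1 starts on C1, a methyl carbon attached to C9, and ends on C7, the methylene carbon attached to N5. As drawn, from left to right, this step is a [1,6] shift of hydrogen from a methyl group, cis to the dipole on the far carbon of the vinyl group, to the methylene end of a vinyl azomethine ylide, giving an N-methyl-1-aminodiene.

Now read the atoms between those two carbons. In the reactant, C9 carries two methyl groups and is double-bonded to C4. C4 is joined to C6, which bears the formal negative charge. C6 is joined to N5, which bears the formal positive charge and the para-bromophenyl ring, and N5 is double-bonded to C7. In the drawn product, C1-C9 and C4-C6 each rise to a double bond, and C9-C4 and N5-C7 each drop to a single bond.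

That leaves several open questions. How long are the two reacting bonds along the way? Has one of them got further than the other? How much charge does the travelling hydrogen carry? How high is the barrier, and where does the step end?

Take the lengths. The optimised structures show H1-C1 measuring 1.12 Å at the reactant end of the path, 1.55 Å for H1-C7 and 1.25 Å for H1-C1 at the transition state and H1-C7 measuring 1.10 Å at the product end of the path.

For the bonding, charges are IAO charges and bond orders are Wiberg bond orders in the IAO basis, at B3LYP-D3(BJ)/def2-SVP. The two reacting bonds stand at a bond order of 0.32 for H1-C7 at the transition state and a bond order of 0.61 for H1-C1. Around them the chain carries a bond order of 1.25 for C1-C9 and a bond order of 1.40 for C4-C6. The remaining pair comes in with a bond order of 1.46 for C9-C4 and a bond order of 1.20 for N5-C7.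

How far has each reacting bond come? H1-C7 has covered 30% of the way to its product bond order, and H1-C1 has covered 31% of the way to its product bond order. Comparing the two, at the transition state, H1-C1 and H1-C7 are about equally far along. As for the position between reactant and product, the transition state is early, and the path has a single stage.

Turn to the hydrogen itself. The calculation assigns 0.13 e on H1 at the reactant end of the path and 0.14 e on H1 at the transition state.

Energies come next, and unless something else is named, an energy here is an electronic energy at M06-2X/def2-TZVP on geometries from B3LYP-D3(BJ)/def2-SVP in the gas phase and a barrier is counted from the reactant at its lowest located minimum. For the climb to the saddle point, level after level on the same structures (the saddle point and the minima on both sides, from B3LYP-D3(BJ)/def2-SVP), the barrier in electronic energy above the reactant at its lowest located minimum in the gas phase reads 4.1 kcal/mol at B3LYP-D3(BJ)/def2-SVP, 4.2 kcal/mol at B3LYP-D3(BJ)/6-31G(d), 3.9 kcal/mol at M06-2X/6-31G(d), 5.6 kcal/mol at ωB97X-D/def2-TZVP and 6.4 kcal/mol at M06-2X/def2-TZVP. Does a surrounding medium alter that picture? At B3LYP-D3(BJ)/def2-SVP, in electronic energy, the SMD (solvation model based on density) continuum model of acetonitrile in place of the gas phase moves the barrier, counted from the reactant at its lowest located minimum, by 0.3 kcal/mol: the two values count as about the same.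

Where does the step end? It closes with a reaction energy that comes to -29.0 kcal/mol between the reactant and the product, each at its lowest located minimum, in electronic energy at M06-2X/def2-TZVP//B3LYP-D3(BJ)/def2-SVP in the gas phase.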